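In the reaction `O=[C:9]([CH:8]=[N+:6]=[N-:1])[CH2:2]CF>>[N:1]#[N:6].O=[C:9]=[CH:8][CH2:2]CF`, C2-C8 forms, and C2-C9 and C8-N6 break. The step drawn here, read from left to right, is a Wolff rearrangement. The reactant, `[N-:1]=[N+:6]=[CH:8][C:9](=O)[CH2:2]CF`, is a diazo ketone: C9 carries the carbonyl oxygen and is bonded to C8 and to C2. C8 bears one hydrogen and the diazo unit, in which N6 has the formal positive charge and N1 the formal negative charge. C2 is a methylene carbon with a fluoromethyl group on it. The product side holds two separate molecules. One is dinitrogen, `[N:1]#[N:6]`, built from N1 and N6 alone, their bond drawn triple. The other is the ketene `O=[C:9]=[CH:8][CH2:2]CF`, neutral as drawn, in which C9 carries the oxygen. C2 passes from C9 to C8. C8-N6 is drawn double in the reactant. C9-C8 rises to a double bond. Each reaction energy is taken between the separate, relaxed molecules of the two sides; all energies are electronic energies in the gas phase; the two levels differ in how the energy is computed, not in the structures: the geometries are those of B3LYP-D3(BJ)/def2-SVP. The reaction energy of this step is -21.6 kcal/mol at B3LYP-D3(BJ)/def2-SVP, -33.5 kcal/mol at ωB97M-V/def2-TZVP: a shift of -11.9 kcal/mol. Over 110 counted steps of this class, the same change of level shifts the reaction energy by -11.2 kcal/mol in the median, by -12.1 kcal/mol to -10.9 kcal/mol in eight of ten; this step is among those counted and lies inside that span. On a further step of the class, the estimate of the reaction energy at ωB97M-V/def2-TZVP is the value at B3LYP-D3(BJ)/def2-SVP less 11.2 kcal/mol, with a margin of 0.9 kcal/mol, that span's farthest reach from its median; the margin tells how well the one level can stand in for the other in this class, not how accurate either is. On this step: -21.6 kcal/mol less 11.2 kcal/mol gives -32.8 kcal/mol; the calculation at ωB97M-V/def2-TZVP has -33.5 kcal/mol; the difference, 0.7 kcal/mol, is inside the margin.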